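Let us begin with what all four paths have in common. The same two molecules come in: the phenylfuran `c1ccc(-[c:3]2o[cH:8][cH:4][cH:9]2)cc1` and the aldehyde `FC[CH:2]=[O:7]`. The five-membered ring holds one oxygen, flanked by C3, which carries the phenyl group, and by C8, which carries a hydrogen. Between these two stand C9 and C4. The aldehyde brings its carbon C2, which carries the fluoromethyl group, and its oxygen O7. In every path those two atoms bridge C3 and C8 across the ring, and the product is a bridged bicycle: the ring oxygen forms one bridge, C2 and O7 form a second, and C9 and C4 form the third. Two bonds form in each path. C2-O7 drops to a single bond. C9-C3 drops to a single bond, C8-C4 drops to a single bond, and C4-C9 gains double-bond character. In all four, the reacting atoms form a ring of six atoms at the transition state.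

Now the fork. Which end of the aldehyde goes to which ring carbon? On the meta paths, written out as `c1ccc(-[c:3]2o[cH:8][cH:4][cH:9]2)cc1.FC[CH:2]=[O:7]>>FC[C@@H:2]1[C@@H:8]2O[C@@:3](c3ccccc3)([CH:9]=[CH:4]2)[O:7]1`, C8-C2 forms and C3-O7 forms. In those products C3 is bonded to two oxygens beside its phenyl group. On the ortho paths, written out as `c1ccc(-[c:3]2o[cH:8][cH:4][cH:9]2)cc1.FC[CH:2]=[O:7]>>FC[C@@H:2]1[C@:3]2(c3ccccc3)O[C@@H:8]([CH:4]=[CH:9]2)[O:7]1`, C3-C2 forms and C8-O7 forms. In those products C8 is the carbon bonded to two oxygens. Each pairing goes under two names, exo and endo, with the same bonds and a different configuration in the product: we compare `FC[C@H]1O[C@]2(c3ccccc3)C=C[C@H]1O2` with `FC[C@H]1O[C@@]2(c3ccccc3)C=C[C@@H]1O2`, and `FC[C@H]1O[C@@H]2C=C[C@@]1(c1ccccc1)O2` with `FC[C@@H]1O[C@@H]2C=C[C@@]1(c1ccccc1)O2`.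

Three questions go on the board. How far have the new bonds come at each transition state? How high is each barrier? And what goes along with the barrier across the four?

To track the bonds we need a measure, and here bond orders are Wiberg bond orders in the IAO basis, at B3LYP-D3(BJ)/def2-SVP. We take the paths one by one. On the exo meta path we find 1.78 Å for C8-C2 and 2.08 Å for C3-O7 at the transition state of the exo meta path, and the two forming bonds have made 53% of their change in bond order on average. Over on the ortho side, the exo ortho path has 1.93 Å for C3-C2 and 1.92 Å for C8-O7 at the transition state of the exo ortho path, and the two forming bonds have made 53% of their change in bond order on average. The endo ortho path then shows 1.92 Å for C3-C2 and 1.90 Å for C8-O7 at the transition state of the endo ortho path, and the two forming bonds have made 54% of their change in bond order on average. Back on the meta side, the endo meta path brings 1.77 Å for C8-C2 and 2.05 Å for C3-O7 at the transition state of the endo meta path, and the two forming bonds have made 54% of their change in bond order on average.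

With all four structures on the board, how high is each barrier? At the head of the board we write the setting, unless another is named: electronic energy, ωB97M-V/def2-TZVP//B3LYP-D3(BJ)/def2-SVP, the gas phase, with a barrier measured from the separated molecules. The calculation places the four paths, in rising order of the barrier in electronic energy above the separated molecules at ωB97M-V/def2-TZVP//B3LYP-D3(BJ)/def2-SVP in the gas phase: the exo meta path, 19.5 kcal/mol, and the endo meta path, 19.6 kcal/mol, about the same; the endo ortho path, 22.3 kcal/mol, and the exo ortho path, 23.3 kcal/mol, about the same. Take the two meta paths: the barrier in electronic energy above the separated molecules at ωB97M-V/def2-TZVP//B3LYP-D3(BJ)/def2-SVP in the gas phase of the endo meta path and that of the exo meta path lie 0.1 kcal/mol apart, which counts as about the same. The exo meta path and the endo meta path lie too close to name a winner. Across the two exo paths, the barrier in electronic energy above the separated molecules at ωB97M-V/def2-TZVP//B3LYP-D3(BJ)/def2-SVP in the gas phase of the exo ortho path lies 3.8 kcal/mol above that of the exo meta path. Beside the endo ortho path, the barrier in electronic energy above the separated molecules at ωB97M-V/def2-TZVP//B3LYP-D3(BJ)/def2-SVP in the gas phase of the exo meta path lies 2.8 kcal/mol below that of the endo ortho path.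

What sets the transition states apart? We ask one thing at a time. Where do they stand along the path? The transition state is central in all four paths. How evenly do the two new bonds share the work? We line up the paths, in rising order of the synchronicity at the transition state: the exo meta path, 0.68, and the endo meta path, 0.69, about the same; the exo ortho path, 0.87, and the endo ortho path, 0.89, about the same. And on the meta side, which bond has come further? C8-C2 is further along than C3-O7 at the transition state of the exo meta path, and at the transition state of the endo meta path, C8-C2 is further along than C3-O7.

That leaves the products. The exo meta adduct has a reaction energy on the exo meta path of -0.7 kcal/mol in electronic energy between the separate, relaxed molecules of the two sides at ωB97M-V/def2-TZVP//B3LYP-D3(BJ)/def2-SVP in the gas phase. The exo ortho adduct has a reaction energy on the exo ortho path of 0.8 kcal/mol in electronic energy between the separate, relaxed molecules of the two sides at ωB97M-V/def2-TZVP//B3LYP-D3(BJ)/def2-SVP in the gas phase. The endo ortho adduct has a reaction energy on the endo ortho path of 1.8 kcal/mol in electronic energy between the separate, relaxed molecules of the two sides at ωB97M-V/def2-TZVP//B3LYP-D3(BJ)/def2-SVP in the gas phase. The endo meta adduct has a reaction energy on the endo meta path of 0.7 kcal/mol in electronic energy between the separate, relaxed molecules of the two sides at ωB97M-V/def2-TZVP//B3LYP-D3(BJ)/def2-SVP in the gas phase.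

Does the reaction energy go along with the barrier here?

Among the four paths, in every pair that differs in both, the lower barrier in electronic energy above the separated molecules at ωB97M-V/def2-TZVP//B3LYP-D3(BJ)/def2-SVP in the gas phase goes with the lower reaction energy between the separate, relaxed molecules of the two sides; in one further pair the barrier differs though the reaction energy does not.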